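`CO[C:8](C)=[C:1]=O.C1COC(C[CH:2]=[O:3])O1`

Two groups sit on C8 of the ketene `CO[C:8](C)=[C:1]=O`: a methoxy group and a methyl group. Its neighbour C1 is the central ketene carbon, double-bonded to C8 on one side and to its own oxygen on the other. The partner, `C1COC(C[CH:2]=[O:3])O1`, is an aldehyde: C2 is the aldehyde carbon, which holds one hydrogen and is double-bonded to O3. Next to C2 stands a methylene carbon, and this carbon leads on to a dioxolane. That ring is made up of five atoms, three carbons and two oxygens, and the chain is attached at the acetal carbon between the two oxygens.

The whole change reads `CO[C:8](C)=[C:1]=O.C1COC(C[CH:2]=[O:3])O1>>CO[C@@:8]1(C)[C:1](=O)[O:3][C@H:2]1CC1OCCO1`. The new bond C8-C2 forms between the carbon with the methoxy and methyl groups and the aldehyde carbon, and the new bond C1-O3 joins the central ketene carbon to the aldehyde oxygen. C8-C1 drops to a single bond, and C2-O3 drops to a single bond as well.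

The product `CO[C@@:8]1(C)[C:1](=O)[O:3][C@H:2]1CC1OCCO1` is a lactone whose ring is made up of four atoms: three carbons and one oxygen. Going round that ring, one meets C8, C1, O3 and C2. C8 still holds the methoxy group and the methyl group, and is now a ring carbon. C1 is the lactone carbonyl carbon and keeps the oxygen it had in the ketene, while O3, once the aldehyde oxygen, is the ring oxygen. C2 keeps its hydrogen and its methylene carbon, so the chain with the dioxolane stands on the ring at C2, next to O3. The dioxolane itself is carried over unchanged as drawn. C8 and C2 are both stereocentres in the drawn product.

This reaction's class has a card, which rests on 43 reactions of our own computing; each is, as drawn, a [2+2] cycloaddition of a ketene with a carbonyl compound to a beta-lactone, and has a path that joins its two ends; all of them pair dichloroketene, or a ketene with a methyl group and a further group on its end carbon, with an aliphatic aldehyde; the same holds of this reaction, which is not one of them. Energies are electronic energies at ωB97M-V/def2-TZVP//B3LYP-D3(BJ)/def2-SVP in the gas phase; a barrier counts from the separated molecules. From 14.8 kcal/mol to 26.1 kcal/mol run the middle eight tenths of the card's barriers; their median, 20.5 kcal/mol, is what the card estimates for this reaction. How far such an estimate carries, the members show: left out in turn and given the median of the others, they are missed by 3.4 kcal/mol on the mean; for 37% of them the estimate lies within two kcal/mol. For this reaction the calculation gives a barrier of 19.4 kcal/mol. This barrier lies inside the span in which eight of ten of the card's barriers lie. At 1.1 kcal/mol too high, the estimate's miss is smaller than the card's mean error of 3.4 kcal/mol. At the saddle point, C8-C2: between 2.11 Å and 2.60 Å in eight of ten of the card's reactions, 2.39 Å in their median, which is the estimate, 2.55 Å in the calculation, 0.16 Å apart; C1-O3: between 1.58 Å and 2.08 Å in eight of ten of the card's reactions, 1.86 Å in their median, which is the estimate, 1.61 Å in the calculation, 0.25 Å apart. Of the two forming bonds, estimate and calculation have the same one as the longer: C8-C2. As judged by how far its bonds have changed, the saddle point is central.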